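Study notes on one step. Start with what the forecaster could see: the two structures, the bonds that change, the level and the medium. What stayed hidden from it: every number of the calculation.

The reaction as drawn: `CN(C)C(=O)[CH:5]=[N+:8]=[N-:1].c1cc([C:9]#[CH:4])ccn1>>CN(C)C(=O)[C@H:5]1[N:8]=[N:1][CH:4]=[C:9]1c1ccncc1`.

The step drawn here, read from left to right, is a 1,3-dipolar cycloaddition of a diazo compound to an alkyne.

Partner A is `CN(C)C(=O)[CH:5]=[N+:8]=[N-:1]`, which bears N1, C5 and N8, and partner B is `[CH:4]#[C:9]c1ccncc1`, which bears C4 and C9.

Reading the drawing, C5 bears the dimethylamide group and one hydrogen. C9 bears the pyridine ring, and C4 is the alkyne end that keeps its hydrogen. Two bonds form, C5-C9 and N1-C4, and they close a ring of five atoms: C5, N8, N1, C4 and C9. C5-N8 drops to a single bond, and C9-C4 goes from a triple bond in partner B to a double bond in the ring.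

The forecaster reasoned that the dimethylamide group would withdraw density from C5, and that the pyridine ring would pull density from the alkyne. To the forecaster neither partner would then be strongly polarized toward the other. The forecaster judged the pairing moderately matched and expected a barrier in keeping with that. The forecaster pictured C5 as the softer, more polarizable end of the dipole and mistook C9 for the carbon made electrophilic by the pyridine ring, which in fact makes the far alkyne carbon, C4, the electrophilic one. It reasoned that C5-C9 should be the shorter forming bond at the transition state, and that N1-C4 should be the longer one. The forecaster argued that two strong new bonds in place of two pi bonds would make the step strongly exothermic. It concluded that a transition state on so downhill a path should be early with both forming bonds still long.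

Now the calculation. The optimised saddle point has a single imaginary frequency of 479i cm-1, and the path has a single stage.

Energies next: what follows is electronic energy at M06-2X/def2-TZVP on geometries from B3LYP-D3(BJ)/def2-SVP in the gas phase, with each barrier counted from the separated molecules, wherever nothing else is named. Start with a barrier that comes to 11.8 kcal/mol above the separated molecules, in electronic energy at B3LYP-D3(BJ)/def2-SVP in the gas phase. The figure to judge is a barrier that comes to 18.7 kcal/mol above the separated molecules, in electronic energy at M06-2X/def2-TZVP//B3LYP-D3(BJ)/def2-SVP in the gas phase. The blind forecast of 18.0 kcal/mol for the barrier in electronic energy above the separated molecules at M06-2X/def2-TZVP//B3LYP-D3(BJ)/def2-SVP in the gas phase turned out 0.7 kcal/mol too low, which counts as a hit. For the step as a whole, the calculation has a reaction energy of -44.9 kcal/mol between the separate, relaxed molecules of the two sides, in electronic energy at M06-2X/def2-TZVP//B3LYP-D3(BJ)/def2-SVP in the gas phase.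

What does it cost to bend the partners? The electronic distortion energy of partner A at B3LYP-D3(BJ)/def2-SVP in the gas phase, 21.5 kcal/mol, is larger than that of partner B, 11.6 kcal/mol. Beside those two costs stands an electronic interaction energy of -21.2 kcal/mol between the two distorted partners at the transition state at B3LYP-D3(BJ)/def2-SVP in the gas phase. On the frontier orbitals, the gap from the HOMO of partner A to the LUMO of partner B at B3LYP-D3(BJ)/def2-SVP, 4.8 eV, is smaller than the gap from the HOMO of partner B to the LUMO of partner A at B3LYP-D3(BJ)/def2-SVP, 5.5 eV.

Now the geometry of the two forming bonds. The computed structure has C5-C9 at 2.30 Å at the transition state. The forecast of 2.25 Å for C5-C9 turned out 0.05 Å too short, which counts as a hit. The other forming bond comes out as N1-C4 at 2.11 Å. The forecast of 2.45 Å for N1-C4 turned out 0.34 Å too long. For comparison, the ring in the product has C5-C9 at 1.50 Å at the product end of the path and N1-C4 at 1.42 Å.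

How far have the bonds come? For this question, by bond order is meant the Wiberg bond order in the IAO basis, by charge the IAO charge, at B3LYP-D3(BJ)/def2-SVP. Elsewhere in the ring, the computed values are C5-N8 with a bond order of 1.27 at the transition state, C9-C4 with a bond order of 2.46 and N8-N1 with a bond order of 2.28. For the new bonds, the bond order of C5-C9 at the transition state, 0.28, is smaller than that of N1-C4, 0.36. C5-C9 has covered 28% of the way to its product bond order at the transition state, and N1-C4 has covered 31% of the way to its product bond order. At the transition state, N1-C4 and C5-C9 are about equally far along, and along the path N1-C4 and C5-C9 change together. The two forming bonds have made 30% of their change in bond order on average at the transition state. The blind forecast that the transition state would be early holds: this is an early transition state.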